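`Clc1ccc(/[CH:3]=[S+:9]/[O-:8])cc1.c1csc([C:4]#[CH:5])c1`

Bonds to make, bonds to break: what has to happen at C3, C4, C5, O8 and S9 in `Clc1ccc(/[CH:3]=[S+:9]/[O-:8])cc1.c1csc([C:4]#[CH:5])c1>>Clc1ccc([C@@H:3]2[S:9][O:8][CH:5]=[C:4]2c2cccs2)cc1`? As drawn, from left to right, this step is a 1,3-dipolar cycloaddition of a sulfine (a thiocarbonyl oxide) to an alkyne.

The sulfine, `[O-:8]/[S+:9]=[CH:3]/c1ccc(Cl)cc1`, is built around a chain of three atoms. C3 carries one hydrogen and a phenyl ring with a chlorine para to C3. C3 is doubly bonded to S9, and S9 is singly bonded to O8. The formal charges lie on this chain, plus on S9 and minus on O8. The alkyne, `[CH:5]#[C:4]c1cccs1`, has a hydrogen on its terminal carbon, C5. Its other alkyne carbon, C4, is attached to a thiophene ring at the ring carbon next to the ring sulfur.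

Two bonds form, C3-C4 and O8-C5. Each joins one end of the chain through S9 to one end of the alkyne: C3 bonds to the carbon that carries the thiophene ring, and O8 bonds to the carbon that carries the hydrogen. No bond breaks outright. C3-S9 drops to a single bond, and C4-C5 drops to a double bond. O8-S9 is drawn as a single bond on both sides of the arrow.

The product, `Clc1ccc([C@@H:3]2[S:9][O:8][CH:5]=[C:4]2c2cccs2)cc1`, contains a new five-membered ring of C3, S9, O8, C5 and C4, with sulfur and oxygen side by side and no formal charges. C3 now bears its hydrogen, the chlorinated phenyl ring, S9 and C4, and it is drawn as a stereocentre. C4 bears the thiophene ring, and C5 bears its hydrogen and O8.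

B3LYP-D3(BJ)/def2-SVP, gas phase, for energies, geometries and harmonic frequencies alike; in this class two molecules meet at the saddle point, and both barriers count from the separated molecules. Added here is the change in zero-point energy, the energy that a molecule's vibrations keep even at absolute zero. 6.4 kcal/mol in electronic energy, 7.3 kcal/mol with zero-point energy: a correction of +0.9 kcal/mol. In the 615 reactions counted for this class the median correction is +1.0 kcal/mol, four in five from +0.7 kcal/mol to +1.3 kcal/mol. What to try on a further reaction of the class: add 1.0 kcal/mol, allow a margin of 0.3 kcal/mol; at least four cases in five stayed inside that. For this reaction the sum is 7.4 kcal/mol, the computed barrier 7.3 kcal/mol: a gap of 0.1 kcal/mol, inside the margin.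

How often such an estimate holds was counted on some computed cases of the class; for further cases it may hold less often.

A basis as small as def2-SVP describes oxidised sulfur poorly. This step's electronic barrier is better taken from ωB97M-V/def2-TZVP, which on the same geometries gives 19.7 kcal/mol.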